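Notes to self, starting at the reactant end, where the two partners are still separate molecules. One is `C=CC[N+:3](=[CH2:7])[O-:2]`: N3 carries an allyl group, a formal positive charge and a double bond to the methylene carbon C7, and it is bonded to O2, which carries the formal negative charge. The other is `C[C:5](C)=[CH2:4]`: a double bond between the methylene carbon C4 and C5, and C5 holds both methyl groups.

The product is `C=CC[N:3]1[CH2:7][CH2:4][C:5](C)(C)[O:2]1`. Reading the labels round the ring: N3, C7, C4, C5, O2 and back to N3, so the ring as drawn has five members. Two bonds form. C7-C4 is a new bond between the two methylene carbons. O2-C5 is a new bond from the oxygen to the carbon with the two methyl groups. C7-N3 drops to a single bond, and C4-C5 drops to a single bond as well. The formal charges on N3 and O2 are gone in the product. The allyl group on N3 is drawn the same on both sides and takes no part.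

Questions to carry along the path. How long are the two forming bonds at a point on the way up, and what does it cost to be there? Where on the path does the transition state lie? How high is the barrier? Does the bond change come in a single sweep or in separate phases? And what do the two new bonds look like near the product end?

Conventions, so I do not mix things up when I come back to this: the level is B3LYP-D3(BJ)/def2-SVP in the gas phase and the energies are given in electronic energy, unless something else is named; a barrier is counted from the complex of the two partners; also, the bond orders are of Wiberg's kind, in the IAO basis.

Now a point on the climb, watching the two gaps that have to close, carbon to carbon and oxygen to carbon. In the calculation, at 26% of the stretch of the path in which the bonds change the electronic energy at B3LYP-D3(BJ)/def2-SVP in the gas phase is 11.3 kcal/mol above the complex of the two partners, with C7-C4 at 2.44 Å (bond order 0.16), O2-C5 at 2.38 Å (0.13).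

Next thing to locate is the top. For this path, the transition state lies at 45% of the stretch of the path in which the bonds change, and judged by how far the bond changes have come, the transition state is early. The reacting atoms form a ring of five atoms there.

The height of that top comes out as a barrier of 14.6 kcal/mol in electronic energy above the complex of the two partners at B3LYP-D3(BJ)/def2-SVP in the gas phase. Single-point energies on the same geometries give a barrier of 17.8 kcal/mol in electronic energy above the complex of the two partners at ωB97M-V/def2-TZVP//B3LYP-D3(BJ)/def2-SVP in the gas phase.

On the question of sweep or phases, along the path the bonds change in one stage. For each new bond there is also a computed midpoint of its change. On the carbon side, C7-C4 is half changed at 51% of the stretch of the path in which the bonds change. On the oxygen side, O2-C5 is half changed at 60% of that stretch.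

What remains is the product end, with the same two bonds to look at and the energy relative to the starting complex. Close to the end of the path, at 97% of the stretch of the path in which the bonds change the electronic energy at B3LYP-D3(BJ)/def2-SVP in the gas phase is 17.9 kcal/mol below the complex of the two partners, with C7-C4 at 1.57 Å (bond order 0.96), O2-C5 at 1.64 Å (0.80).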